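Question: when `[CH2-]/[N+](C)=C/C(C)=O` meets `C/C=C/C`, which of the two stereoisomeric ring products is reached over the lower barrier, and what sets the two transition states apart?

The answer begins with the groups on the reacting atoms. In `CC(=O)/[CH:7]=[N+:3](\C)[CH2-:1]`, C7 carries an acetyl group and one hydrogen and stands double-bonded to N3. N3 bears a methyl group and the formal positive charge, and its neighbour C1 is a methylene end with the formal negative charge. In `C/[CH:5]=[CH:4]/C`, C4 and C5 each carry one methyl group and one hydrogen, and the two methyl groups lie trans across the double bond.

Both paths join the same atoms. The bond C7-C5 forms, the bond C1-C4 forms, and C5-C4 and C7-N3 each drop to a single bond, all in the same step. Each product is a five-membered ring with one nitrogen. Path 2 is drawn as `CC(=O)/[CH:7]=[N+:3](\C)[CH2-:1].C/[CH:5]=[CH:4]/C>>CC(=O)[C@@H:7]1[N:3](C)[CH2:1][C@H:4](C)[C@H:5]1C`, and path 1 is drawn as `CC(=O)/[CH:7]=[N+:3](\C)[CH2-:1].C/[CH:5]=[CH:4]/C>>CC(=O)[C@@H:7]1[N:3](C)[CH2:1][C@@H:4](C)[C@@H:5]1C`. The labelled products agree at C7 and differ at C4 and at C5, where the configuration is inverted.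

The forecaster reasoned that each path would hold one methyl group over the first molecule and point the other outward. The forecaster reasoned that path 1 would hold the methyl group on C5 over the acetyl side. The forecaster reasoned that path 2 would hold the methyl group on C4 over the bare methylene end C1. A methyl group near C1 should carry a small penalty. A methyl group above the flat acetyl group should carry a real one. The forecaster argued that the product of path 1 would also have acetyl and methyl groups on one face of the ring. The forecaster expected that path 2 would have the lower barrier.

Unless the sentence names something else, read every energy as electronic energy at ωB97M-V/def2-TZVP on geometries from B3LYP-D3(BJ)/def2-SVP in the gas phase and every barrier as measured from the separated molecules. On the barriers themselves, the blind forecast that path 2 would have the lower barrier does not hold: the barrier in electronic energy above the separated molecules at ωB97M-V/def2-TZVP//B3LYP-D3(BJ)/def2-SVP in the gas phase on path 1, 6.7 kcal/mol, and that on path 2, 6.7 kcal/mol, are about the same. Set against each other, the barrier in electronic energy above the separated molecules at ωB97M-V/def2-TZVP//B3LYP-D3(BJ)/def2-SVP in the gas phase of path 2 and that of path 1 lie 0.0 kcal/mol apart, which counts as about the same. For the question asked, path 2 and path 1 lie too close to name a winner.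

What remains is a comparison of the two transition states, both with the acetyl carbonyl group s-cis to the reacting C7-N3 double bond. By bond order is meant the Wiberg bond order in the IAO basis, by charge the IAO charge, at B3LYP-D3(BJ)/def2-SVP. Taking position along the path, the transition state is early in both paths. For the forming bonds and the reacting carbons, the two paths are about the same in the mean share of their change in bond order that the two forming bonds have made, the charge on C7, the charge on C1, the charge on C5, the charge on C4 and the synchronicity, all at the transition state.

Turning to the products of the two paths, the reaction energy in electronic energy between the separate, relaxed molecules of the two sides at ωB97M-V/def2-TZVP//B3LYP-D3(BJ)/def2-SVP in the gas phase on path 1, -59.6 kcal/mol, is higher than that on path 2, -60.7 kcal/mol. Finally, for the barriers once more, the barrier in electronic energy above the separated molecules at B3LYP-D3(BJ)/def2-SVP in the gas phase on path 1, 2.7 kcal/mol, and that on path 2, 2.7 kcal/mol, are about the same.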